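The forecaster could see the structures, the bonds that change, the level and the medium, and it could see no number of the calculation. This is the drawing it had to work from: `Clc1ccc([N:9]=[N+:7]=[N-:4])cc1.CC(=O)[C:2](C)=[CH2:8]>>CC(=O)[C@:2]1(C)[N:9](c2ccc(Cl)cc2)[N:7]=[N:4][CH2:8]1`. The step drawn here, read from left to right, is a 1,3-dipolar cycloaddition of an azide to an alkene. Partner A is `[N-:4]=[N+:7]=[N:9]c1ccc(Cl)cc1`, which bears N4, N7 and N9, and partner B is `[CH2:8]=[C:2](C)C(C)=O`, which bears C2 and C8.

Start with what the drawing itself tells a chemist. N9 is the azide nitrogen that carries the chlorophenyl ring, N7 is the middle nitrogen and N4 is the free end of the chain. In partner B, C8 is the methylene end of the double bond, and C2 carries a methyl group and the acetyl group. Two bonds form, N9-C2 and N4-C8, and a ring of five atoms closes, made up of C2, N9, N7, N4 and C8. C2-C8 drops to a single bond, and N9-N7 drops to a single bond as well.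

From these structures the forecaster reasoned that the acetyl group would draw density out of the double bond and make C8 the electrophilic end. It mistook N4 for the nucleophilic end, which in an azide is the substituted nitrogen, here N9, and so expected N4 to bond most strongly to C8. C2 should be the less electrophilic end, and the forecaster expected N9-C2 to stay clearly longer than N4-C8 at the saddle point. The forecaster expected the two groups on C2 to add to the barrier. The forecaster thought that one fairly advanced bond and one quite long bond would give a central transition state, neither early nor late. The forecaster guessed a figure for each of the two new bonds and one for the barrier.

Now for the calculation, beginning at the methylene end of partner B. The calculation finds N4-C8 at 2.00 Å at the transition state. The forecast of 2.15 Å for N4-C8 proved 0.15 Å too long, which counts as a hit. Across the forming ring stands N9-C2 at 2.23 Å. The forecast of 2.36 Å for N9-C2 proved 0.13 Å too long, which counts as a hit. For scale, the ring has N9-C2 at 1.48 Å at the product end of the path and N4-C8 at 1.47 Å.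

Lengths are one ruler, and bond orders are another. Charges are IAO charges and bond orders are Wiberg bond orders in the IAO basis, at B3LYP-D3(BJ)/def2-SVP. The two new bonds show N4-C8 with a bond order of 0.45 at the transition state and N9-C2 with a bond order of 0.27. Among the bonds already present stand N9-N7 with a bond order of 1.39, C2-C8 with a bond order of 1.44 and N4-N7 with a bond order of 2.05. On the scale of the whole path, N4-C8 stands at 45% of its change in bond order, and N9-C2 stands at 28% of its change in bond order. The two forming bonds have made 37% of their change in bond order on average, with a synchronicity of 0.77 at the transition state. The blind forecast that the transition state would be central does not hold: the saddle point is early. As for the shape of the path, the path has a single stage.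

Two further readings concern the partners themselves. Between the two molecules, partner A has taken up 0.06 e of charge at the transition state, and partner B has given up 0.06 e of charge at the transition state. On the orbital side, the gap from the HOMO of partner B to the LUMO of partner A at B3LYP-D3(BJ)/def2-SVP, 5.6 eV, is larger than the gap from the HOMO of partner A to the LUMO of partner B at B3LYP-D3(BJ)/def2-SVP, 4.8 eV.

That leaves the price of reaching the saddle point. Energies are given in electronic energy at ωB97M-V/def2-TZVP//B3LYP-D3(BJ)/def2-SVP in the gas phase and a barrier is counted from the separated molecules, unless something else is named. Both molecules have to change shape on the way there. The azide partner asks for 23.5 kcal/mol of electronic energy to distort partner A into its transition-state shape at B3LYP-D3(BJ)/def2-SVP in the gas phase. Partner B asks for 7.7 kcal/mol of electronic energy to distort partner B into its transition-state shape at B3LYP-D3(BJ)/def2-SVP in the gas phase. Against these costs stands an electronic interaction energy of -21.7 kcal/mol between the two distorted partners at the transition state at B3LYP-D3(BJ)/def2-SVP in the gas phase. The 23.5 kcal/mol of electronic energy to distort partner A, the 7.7 kcal/mol of electronic energy to distort partner B and the electronic interaction energy of -21.7 kcal/mol between them add up to the barrier of 9.5 kcal/mol in electronic energy above the separated molecules at B3LYP-D3(BJ)/def2-SVP in the gas phase. The whole step, from the two separate molecules to the ring, comes with a reaction energy that comes to -29.2 kcal/mol between the separate, relaxed molecules of the two sides, in electronic energy at ωB97M-V/def2-TZVP//B3LYP-D3(BJ)/def2-SVP in the gas phase. For the climb itself, the calculation arrives at a barrier that comes to 16.3 kcal/mol above the separated molecules, in electronic energy at ωB97M-V/def2-TZVP//B3LYP-D3(BJ)/def2-SVP in the gas phase. The blind forecast of 21.5 kcal/mol for the barrier in electronic energy above the separated molecules at ωB97M-V/def2-TZVP//B3LYP-D3(BJ)/def2-SVP in the gas phase proved 5.2 kcal/mol too high.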